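`CC1(C)C([N@@H+:6]2[C-:9]=[N:4]2)C1(C)C`

Let us start with the bonds, class. N6-N4 breaks, and that is the only bond of this step that is lost as drawn. C9-N4, drawn double in the reactant, rises to a triple bond in the product. Here is the whole change: `CC1(C)C([N@@H+:6]2[C-:9]=[N:4]2)C1(C)C>>CC1(C)C([NH:6][C:9]#[N:4])C1(C)C`.

What do you see in the reactant `CC1(C)C([N@@H+:6]2[C-:9]=[N:4]2)C1(C)C`? A small ring made of N6, C9 and N4, with a positive formal charge on N6 and a negative one on C9. N6 also carries a hydrogen and the carbon of the tetramethylcyclopropyl group. And in the product `CC1(C)C([NH:6][C:9]#[N:4])C1(C)C`? The small ring is open. N6 keeps its hydrogen and its carbon neighbour, and it now holds a cyano group through C9; the formal charges are gone. At the saddle point the reacting atoms form a ring of three atoms, N6, C9 and N4.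

Where do the geometries come from? The saddle point and the minima on both sides of it were optimised at B3LYP-D3(BJ)/def2-SVP in the gas phase. Every other level here is a single point on those structures.

Now you can ask the questions. How high is the climb to the opening of this ring? And how far does that number depend on the level named beside it? Before any energy, the convention: barriers are counted from the minimum at the reactant end of the path; unless something else is named they are given in electronic energy, in the gas phase, at B3LYP-D3(BJ)/def2-SVP.

For the barriers, on the geometries optimised at B3LYP-D3(BJ)/def2-SVP, the saddle point's and those of the minima on both sides, the barrier in electronic energy above the minimum at the reactant end of the path in the gas phase comes to 9.1 kcal/mol at B3LYP-D3(BJ)/def2-SVP, 9.2 kcal/mol at B3LYP/def2-SVP and 10.7 kcal/mol at ωB97M-V/def2-TZVP.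

What does the step give back once the ring has opened? At the geometry's own level the calculation finds a -68.8 kcal/mol reaction energy in electronic energy between the minima at the two ends of the path at B3LYP-D3(BJ)/def2-SVP in the gas phase. The second level yields a -69.1 kcal/mol reaction energy in electronic energy between the minima at the two ends of the path at B3LYP/def2-SVP//B3LYP-D3(BJ)/def2-SVP in the gas phase. With the third you get a -64.3 kcal/mol reaction energy in electronic energy between the minima at the two ends of the path at ωB97M-V/def2-TZVP//B3LYP-D3(BJ)/def2-SVP in the gas phase.

Now the shifts of the barrier against the geometry's own level, in the same order. In electronic energy in the gas phase, the change from B3LYP-D3(BJ)/def2-SVP to B3LYP/def2-SVP//B3LYP-D3(BJ)/def2-SVP moves the barrier, counted from the minimum at the reactant end of the path, by 0.1 kcal/mol, which counts as about the same. In electronic energy in the gas phase, the change from B3LYP-D3(BJ)/def2-SVP to ωB97M-V/def2-TZVP//B3LYP-D3(BJ)/def2-SVP raises the barrier, counted from the minimum at the reactant end of the path, by 1.6 kcal/mol.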